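`[Cl:9][C:8][Cl:1].COC(=O)OC(C)(C)[C:4]#[CH:7]>>COC(=O)OC(C)(C)[C:4]1=[CH:7][C:8]1([Cl:9])[Cl:1]`

`[Cl:9][C:8][Cl:1].CC(C)(C1OCCO1)[C:4]#[CH:7]>>CC(C)(C1OCCO1)[C:4]1=[CH:7][C:8]1([Cl:9])[Cl:1]`

The pair shown is made of two reactions of a single class: each time, from left to right as drawn, an addition of a singlet carbene to an alkyne (a cyclopropene forms).

The carbene is common to both reactions: C8 bears Cl9 and Cl1 and nothing else. In the methoxycarbonyloxy member it stands on the left-hand side beside a terminal alkyne with C7, the carbon carrying hydrogen, at its end and C4 as the inner alkyne carbon; the 1,3-dioxolan-2-yl member has the alkyne labelled in the same way. The right-hand side of each member is one molecule, with a three-membered ring of C4, C7 and C8. That side has two bonds that the left-hand side lacks, the new bonds C8-C7 and C8-C4. No drawn bond is gone, and C7-C4 is a triple bond on the left and a double bond on the right. The one change between the members is the group on the carbon that carries two methyl groups and is bonded to C4. In the methoxycarbonyloxy member that carbon holds the group through an oxygen atom; in the 1,3-dioxolan-2-yl member it holds the five-membered ring through the ring carbon between the two oxygens. On both sides, the changed group stands one carbon beyond C4, on no atom whose bonds change and next to none.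

Lower means further towards the negative; at 1.0 kcal/mol or less apart, two reaction energies are too close to call; the same structures, optimised at B3LYP-D3(BJ)/def2-SVP, are used for both kinds of energy, and the harmonic frequencies come from that level; a reaction energy is, for both members, the difference between the separate, relaxed molecules of the two sides, left-hand side subtracted from right-hand side; only the kind of energy changes; level and medium stay B3LYP-D3(BJ)/def2-SVP and the gas phase; each free energy is that of ideal gases at 1 atm and 298.15 K; both reactions join two molecules into one; the entropy lost with the free motion of two molecules enters only the free energy, with a plus sign.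

In electronic energy the methoxycarbonyloxy member shows a reaction energy of -75.6 kcal/mol, the 1,3-dioxolan-2-yl member one of -76.3 kcal/mol: a difference of 0.7 kcal/mol, too close to call.

In free energy, -59.3 kcal/mol is computed as the reaction energy of the methoxycarbonyloxy member, -60.7 kcal/mol as that of the 1,3-dioxolan-2-yl member; the 1,3-dioxolan-2-yl member's reaction energy is the lower of the two, by 1.4 kcal/mol.

On paper, the 1,3-dioxolan-2-yl member's reaction forwards and the methoxycarbonyloxy member's backwards add up to an exchange, whose energy is the 1,3-dioxolan-2-yl member's reaction energy less the methoxycarbonyloxy member's.

From electronic energy to free energy, +16.3 kcal/mol is the shift of the methoxycarbonyloxy member's reaction energy and +15.6 kcal/mol that of the 1,3-dioxolan-2-yl member's; the difference between the two changes by 0.7 kcal/mol, from -0.7 kcal/mol to -1.4 kcal/mol.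

From 147 reactions of this class 249 pairs were formed and counted: the median sizes are 15.8 kcal/mol for the shift of a reaction energy and 0.4 kcal/mol for the change of a difference; in eight pairs out of ten the change stays at 0.8 kcal/mol or less; of 101 pairs with a lower member in electronic energy, that member is still the lower in free energy in 63, the other one in none, and the call is too close in 38; this pair was itself counted for the class.

On a further pair from this class, the difference in free energy can be put equal to the one in electronic energy, a rule that is off by 0.8 kcal/mol or less eight times out of ten; the ranking is kept in 63 of 101 ranked pairs; one reaction energy alone shifts by 15.8 kcal/mol in the median, at least double the 0.4 kcal/mol of a difference; the 0.8 kcal/mol reflects how the differences scatter, not how accurate the harmonic treatment is.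

This pair's own difference changes by 0.7 kcal/mol between the two settings, within the rule's 0.8 kcal/mol; no ranking can be given in electronic energy; in free energy the 1,3-dioxolan-2-yl member is the lower.

How often such an estimate holds was counted on some computed cases of the class; for further cases it may hold less often.

With the geometries unchanged, a better level, ωB97M-V/def2-TZVP, gives electronic reaction energies of -69.2 kcal/mol for the methoxycarbonyloxy member and -69.5 kcal/mol for the 1,3-dioxolan-2-yl member.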